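Notes to self on one cycloaddition, `CC(=O)[N-:7][N+:9](C)=[CH2:1].O=C[CH:5]=[CH2:4]>>CC(=O)[N:7]1[N:9](C)[CH2:1][C@H:5](C=O)[CH2:4]1`. Start with what sits where. In the dipole `CC(=O)[N-:7][N+:9](C)=[CH2:1]`, C1 is a plain methylene end, double-bonded to N9. N9 carries the formal positive charge and a methyl group. N7 carries the formal negative charge and an acetyl group. In the alkene partner `O=C[CH:5]=[CH2:4]`, C4 is the terminal methylene carbon and C5 bears the aldehyde group. C1-C5 forms and N7-C4 forms in the same step. C1-N9 drops to a single bond, and C5-C4 drops to a single bond. The product `CC(=O)N1C[C@@H](C=O)CN1C` is a saturated five-membered ring with two adjacent nitrogens. The approach studied is exo, with the enal s-trans.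

What would one say with no numbers at hand? The forecaster reasoned that N7 should still act as the nucleophilic end despite its acetyl group. It reasoned that C4 should be the electrophilic carbon of the enal. The forecaster judged this pairing to be electronically well suited and expected an easy climb for an acylated dipole meeting such an alkene. For the energy of reaction, the forecaster argued that two new sigma bonds would replace two pi bonds, so that the step should release a good deal of energy. It thought that the lost delocalisation of the dipole and of the enal should take something back.

Now the convention for everything below: the level is ωB97M-V/def2-TZVP//B3LYP-D3(BJ)/def2-SVP in the gas phase and the energies are given in electronic energy, unless something else is named; a barrier is counted from the separated molecules. For the climb to the saddle point the calculation finds a 6.6 kcal/mol barrier in electronic energy above the separated molecules at ωB97M-V/def2-TZVP//B3LYP-D3(BJ)/def2-SVP in the gas phase. The blind forecast of 12.0 kcal/mol for the barrier in electronic energy above the separated molecules at ωB97M-V/def2-TZVP//B3LYP-D3(BJ)/def2-SVP in the gas phase came out 5.4 kcal/mol too high. Across the whole step comes a -46.8 kcal/mol reaction energy in electronic energy between the separate, relaxed molecules of the two sides at ωB97M-V/def2-TZVP//B3LYP-D3(BJ)/def2-SVP in the gas phase. On that energy of reaction, the blind forecast of -34.0 kcal/mol for the reaction energy in electronic energy between the separate, relaxed molecules of the two sides at ωB97M-V/def2-TZVP//B3LYP-D3(BJ)/def2-SVP in the gas phase came out 12.8 kcal/mol too high.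

That was one way of quoting the barrier. The next question is where the count starts. The two partners form a complex on the way in, and from there the same saddle point shows a 7.8 kcal/mol barrier in electronic energy above the complex of the two partners at ωB97M-V/def2-TZVP//B3LYP-D3(BJ)/def2-SVP in the gas phase. At the geometry's own level, counted from the complex of the two partners the barrier in electronic energy at B3LYP-D3(BJ)/def2-SVP in the gas phase is 3.2 kcal/mol higher than counted from the separated molecules. One caution: in a basis of this size each partner borrows the other's basis functions once the two are close, which lowers the complex and the transition state by a few kcal/mol against the separated molecules (basis-set superposition).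

Next, the same geometries with other functionals and basis sets: on the geometries optimised at B3LYP-D3(BJ)/def2-SVP, the saddle point's and those of the minima on both sides, the barrier in electronic energy above the separated molecules in the gas phase comes to 1.6 kcal/mol at B3LYP-D3(BJ)/def2-SVP, 1.9 kcal/mol at B3LYP-D3(BJ)/6-31G(d), 3.1 kcal/mol at PBE0-D3(BJ)/def2-TZVP, 5.8 kcal/mol at ωB97X-D/6-311+G(d,p) and 6.6 kcal/mol at ωB97M-V/def2-TZVP. Shifts worth keeping for later use: set against B3LYP-D3(BJ)/def2-SVP, PBE0-D3(BJ)/def2-TZVP//B3LYP-D3(BJ)/def2-SVP raises the barrier, counted from the separated molecules, by 1.5 kcal/mol, both in electronic energy in the gas phase. Likewise, set against B3LYP-D3(BJ)/def2-SVP, ωB97X-D/6-311+G(d,p)//B3LYP-D3(BJ)/def2-SVP raises the barrier, counted from the separated molecules, by 4.2 kcal/mol, both in electronic energy in the gas phase.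

Finally the medium, in two continuum models. For the polar one, going from the gas phase to the SMD (solvation model based on density) continuum model of acetonitrile at B3LYP-D3(BJ)/def2-SVP, in electronic energy, moves the barrier, counted from the separated molecules, by 0.2 kcal/mol, which counts as about the same. For the other, going from the gas phase to the SMD (solvation model based on density) continuum model of toluene at B3LYP-D3(BJ)/def2-SVP, in electronic energy, moves the barrier, counted from the separated molecules, by 0.3 kcal/mol, which counts as about the same.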